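Which groups sit on and next to the reacting atoms? The step is drawn as `C1COC([C:5](C2OCCO2)=[CH:9][CH2:8][N:7]=[N+:4]=[N-:3])O1>>C1COC([C:5](C2OCCO2)([N:3]=[N+:4]=[N-:7])[CH:9]=[CH2:8])O1`.

The step drawn here, read from left to right, is a [3,3]-sigmatropic shift of an allylic azide (Winstein rearrangement).

What does the reactant carry at each end? C8 is a methylene carbon bonded to N7, the nitrogen that joins the azide chain N7, N4, N3 to carbon. N4 bears the formal positive charge, and N3, at the free end of the chain, bears the formal negative charge. C8 is also bonded to C9, which bears one hydrogen and is double-bonded to C5. C5 bears no hydrogen: its two other substituents are five-membered dioxolane rings, each attached through the carbon between its two oxygens.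

Which atoms are to be joined? In the reactant, N3 and C5 stand at the two ends of the chain N3, N4, N7, C8, C9, C5.

Which bonds change? N3-C5 forms and N7-C8 breaks. C8-C9 rises to a double bond, and C9-C5 drops to a single bond.

What is new in the product? C5 is now a saturated carbon bearing the azide through N3, the two dioxolane rings and a vinyl group whose methylene end is C8. N7 is the free end of the azide chain and carries the formal negative charge.

Gas phase, electronic energies, barriers from the reactant at its lowest located minimum; the geometries come from B3LYP-D3(BJ)/def2-SVP. Between B3LYP/def2-SVP and B3LYP-D3(BJ)/def2-SVP this step's barrier moves by -3.3 kcal/mol: from 27.9 kcal/mol to 24.6 kcal/mol. That move has a median of -2.7 kcal/mol in its class (71 steps computed alike) and runs from -3.1 kcal/mol to -2.0 kcal/mol in eight of ten: this step lies under the lower end of that span. To estimate the barrier at B3LYP-D3(BJ)/def2-SVP of a next step computed alike, take its barrier at B3LYP/def2-SVP, add the median of the class and keep 0.7 kcal/mol as allowance; eight of ten or more of the counted steps lay inside. With nothing added this step's barriers at B3LYP/def2-SVP and at B3LYP-D3(BJ)/def2-SVP lie 3.3 kcal/mol apart; with the median added the sum reads 25.2 kcal/mol and misses by 0.6 kcal/mol: within the allowance; the allowance is the greater distance from the median to an end of the span, so a step past the end nearer the median may still lie within it. This step is itself among the 71 steps counted.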